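Start with the structures: `O=Cc1cc2[c:1]([C:6](=[O:2])[O-:7])[n:10][o:4][c:9]2cc1F>>O=Cc1cc([C:1]#[N:10])[c:9]([O-:4])cc1F.[C:6](=[O:2])=[O:7]`. On the left, C1 carries the carboxylate group, whose carbon is C6, with O2 and O7 attached to it. C1 is also bonded to N10, N10 to O4, and O4 to C9. The ring that holds these atoms has five members and is fused to a benzene ring bearing a formyl group and a fluorine atom.

As drawn, from left to right, this step is a Kemp decarboxylation, in which a 1,2-benzisoxazole-3-carboxylate loses carbon dioxide as the N-O bond breaks, drawn as one step.

Two bonds have to break, C6-C1 and N10-O4. On the right, C1 and N10 are the cyano group, O4 is an anionic oxygen on C9, and C6 with O2 and O7 is carbon dioxide. Do both breaks belong to a single passage over one saddle point, or does the path stop at an intermediate between them? The path has a single stage, and its transition state has a single imaginary frequency of 388i cm-1.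

How much have the two bonds stretched there? The starting structure has C6-C1 measuring 1.53 Å at the reactant end of the path and N10-O4 measuring 1.41 Å. The optimised transition state shows lengths of 1.76 Å for C6-C1 and 2.05 Å for N10-O4 at the transition state.

Lengths are one measure and bond orders are another. Charges are IAO charges and bond orders are Wiberg bond orders in the IAO basis, at B3LYP-D3(BJ)/ma-def2-SVP (with p functions on hydrogen). Which breaking bond has come further? C6-C1 has made 40% of its change in bond order at the transition state, and N10-O4 has made 62% of its change in bond order. Along the path C6-C1 lags behind N10-O4. Where between reactant and product does the transition state lie? The saddle point is central.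

O4 ends as the anionic oxygen of the drawn product. What does its charge do on the way to the transition state? The calculation has O4 with a charge of -0.20 e at the reactant end of the path and O4 with a charge of -0.45 e at the transition state.

How high is the climb, and where does the step end? The setting, unless another is named: electronic energy, ωB97M-V/def2-TZVP//B3LYP-D3(BJ)/ma-def2-SVP (with p functions on hydrogen), a conductor-like polarizable continuum model of acetonitrile, with a barrier measured from the minimum at the reactant end of the path; the geometries were optimised in that medium too. The calculation gives a barrier that comes to 23.4 kcal/mol in electronic energy above the minimum at the reactant end of the path at ωB97M-V/def2-TZVP//B3LYP-D3(BJ)/ma-def2-SVP (with p functions on hydrogen) in a conductor-like polarizable continuum model of acetonitrile. What does the surrounding medium do to the climb? In the calculation, going from the gas phase to a conductor-like polarizable continuum model of acetonitrile at B3LYP-D3(BJ)/ma-def2-SVP (with p functions on hydrogen), both on the geometries optimised in a conductor-like polarizable continuum model of acetonitrile, in electronic energy, raises the barrier, counted from the reactant at its lowest located minimum, by 13.5 kcal/mol. The step as a whole comes out with a -33.0 kcal/mol reaction energy in electronic energy between the minima at the two ends of the path at ωB97M-V/def2-TZVP//B3LYP-D3(BJ)/ma-def2-SVP (with p functions on hydrogen) in a conductor-like polarizable continuum model of acetonitrile.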